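`C1CO[B:6]([CH2:9][CH:8]=[CH2:3])O1.COC[CH:2]=[O:7]`

In the boron compound, B6 sits in a five-membered ring with two oxygen atoms and two carbon atoms, and its one further bond goes to C9, the methylene end of an allyl group. That allyl group runs from C9 through C8 to C3, with the double bond drawn between C8 and C3, so C3 is the terminal methylene carbon of the alkene. The other molecule is an aldehyde: C2 carries the doubly bonded oxygen O7, one hydrogen and a methoxymethyl group. The reaction as drawn is `C1CO[B:6]([CH2:9][CH:8]=[CH2:3])O1.COC[CH:2]=[O:7]>>COC[C@@H:2]([CH2:3][CH:8]=[CH2:9])[O:7][B:6]1OCCO1`. On the right-hand side, C3 is bonded to C2 and O7 is bonded to B6. C2 now carries four different groups: hydrogen, O7, the methoxymethyl group and the carbon chain that starts at C3. It is a stereocentre, drawn with a single configuration. The chain ends in a terminal alkene with C9 as its methylene end, so the allyl group is attached through the opposite end from the one that held boron. Boron keeps its five-membered ring and carries O7 in place of C9. Two bonds form, C3-C2 and B6-O7, and one breaks, C9-B6. C8-C9 rises to a double bond, C3-C8 drops to a single bond, and O7-C2 drops to a single bond. All of these changes belong to one step. The six bonds involved link B6, O7, C2, C3, C8 and C9 in an unbroken sequence that returns to B6. At the transition state these reacting atoms form a ring of six atoms, and its shape is a chair. How high is the barrier to this step? Each number in a solvent rests on single points at the gas-phase geometries, in electronic energy at B3LYP-D3(BJ)/def2-SVP, and is set against the gas phase; the barrier is counted from the complex of the two partners; up to 0.5 kcal/mol counts as about the same. In the calculation the step has a barrier of 7.2 kcal/mol in the gas phase. With the conductor-like model, acetonitrile lowers the barrier by 0.8 kcal/mol; toluene lowers it by 0.4 kcal/mol: the second counts as about the same as in the gas phase. With SMD, acetonitrile lowers the barrier by 0.6 kcal/mol; toluene lowers it by 0.2 kcal/mol: the second counts as about the same as in the gas phase. Which of the two continuum models is used, the conductor-like one or SMD, moves the barrier by no more than 0.5 kcal/mol for either solvent. The charges are IAO charges. The labelled atoms are the boron B6, the aldehyde carbon C2, its oxygen O7 and the allyl carbons C3, C8 and C9: at them C3-C2 and B6-O7 form, C9-B6 breaks, C8-C9 rises to a double bond, and C3-C8 and O7-C2 each drop to a single bond. Signs aside, the labelled atoms bear 0.23 e less charge at the transition state than at the reactant end of the path. Of every 100 steps computed alike whose labelled atoms bear over 0.10 e less charge, signs aside, at the transition state, acetonitrile in the conductor-like model lowers the barrier in 31, leaves it about the same in 36 and raises it in 33: this step is one of the 31 with the lower barrier; in SMD acetonitrile lowers this step's barrier.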